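I start with what the forecaster could see: the structures, the bonds that change, the level and the medium. It could not see a single number of the calculation. I put the step down as drawn: `O=[S:3]1(=O)[CH2:1][CH:6]=[CH:9][C:7](c2ccccc2F)=[CH:5][CH2:8]1>>O=[S:3]=O.Fc1ccccc1/[C:7](=[CH:9]/[CH:6]=[CH2:1])[CH:5]=[CH2:8]`. The step drawn here, read from left to right, is a cheletropic loss of sulfur dioxide from a 2,7-dihydrothiepine 1,1-dioxide to a hexa-1,3,5-triene whose middle double bond is cis along the chain.

I read the drawing before anything else. The ring has seven atoms: six carbons and one sulfur. S3 carries two oxygens and is bonded to C1 and to C8. Both of these carbons are methylene groups. Going round from C1, the chain runs through C6, C9, C7 and C5 to C8. The ring holds two double bonds, C6-C9 and C7-C5. C7 carries the aryl ring, and that ring has its fluorine on the position next to the link.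

Two bonds break: C1-S3 and C8-S3. On the right of the arrow, C1-C6, C9-C7 and C5-C8 rise to double bonds, while C6-C9 and C7-C5 drop to single bonds. That much is settled by the drawing. Now the forecaster's line of thought.

The forecaster reasoned that both bonds would break in one concerted event. It thought that sulfur dioxide would leave readily. It expected the step to be exothermic once the small fragment had gone. The forecaster inferred that such a step should have a barrier within thermal reach. The forecaster reasoned that density on the C8 side could spread onto the aryl ring, whereas it thought the C1 side had only the plain diene to draw on. The forecaster concluded that C8-S3 should stretch more than C1-S3 at the saddle point. The forecaster pictured both bonds as partly broken there, and it judged the transition state to be central.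

Now the calculation. The path has a single stage. The saddle point carries a single imaginary frequency of 236i cm-1.

I begin with the geometry, at the reactant end. The ring has C1-S3 measuring 1.85 Å at the reactant end of the path and C8-S3 measuring 1.85 Å. I move to the saddle point and take one bond at a time. The optimised structure has C1-S3 measuring 2.27 Å at the transition state. The forecast of 2.25 Å for C1-S3 is 0.02 Å shorter than the calculated value and counts as a hit. For the other breaking bond I read C8-S3 measuring 2.54 Å. The forecast of 2.45 Å for C8-S3 is 0.09 Å shorter than the calculated value and counts as a hit.

Lengths alone do not tell me how far the bonds have come. I need bond orders. Bond orders are Wiberg bond orders in the IAO basis and charges are IAO charges, at B3LYP-D3(BJ)/def2-SVP. The breaking bonds show C1-S3 with a bond order of 0.32 at the transition state and C8-S3 with a bond order of 0.18. The bonds of the new triene show C1-C6 with a bond order of 1.45, C9-C7 with a bond order of 1.44 and C5-C8 with a bond order of 1.61. The two double bonds of the drawn ring show C6-C9 with a bond order of 1.37 and C7-C5 with a bond order of 1.25.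

I check sulfur as well, setting the two points side by side: the calculation has S3 with a charge of 1.90 e at the reactant end of the path and S3 with a charge of 1.46 e at the transition state.

What does the motion at the saddle point look like? C1-S3 makes up 66% of the stretching of the two breaking bonds in the imaginary mode, and C8-S3 makes up 34% of the stretching of the two breaking bonds in the imaginary mode.

Now the progress of each bond. C1-S3 has made 59% of its change in bond order at the transition state, and C8-S3 has made 75% of its change in bond order. The two breaking bonds have made 67% of their change in bond order on average. C8-S3 is further along than C1-S3 at the transition state. The saddle point has a synchronicity of 0.88 at the transition state. The blind forecast that the transition state would be central does not hold: the transition state is late.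

That leaves the energies. Unless something else is named, an energy here is an electronic energy at ωB97X-D/def2-SVP on geometries from B3LYP-D3(BJ)/def2-SVP in the gas phase, and a barrier is counted from the minimum at the reactant end of the path. I take the balance of the step before the climb: the two ends stand at a reaction energy of 19.5 kcal/mol in electronic energy between the minima at the two ends of the path at ωB97X-D/def2-SVP//B3LYP-D3(BJ)/def2-SVP in the gas phase. At this level and between these minima, the blind forecast that the step would be exothermic does not hold.

Going from the gas phase to the SMD (solvation model based on density) continuum model of acetonitrile at B3LYP-D3(BJ)/def2-SVP, in electronic energy, moves the barrier, counted from the reactant at its lowest located minimum, by 1.0 kcal/mol, which counts as about the same. Going from the gas phase to the SMD (solvation model based on density) continuum model of toluene at B3LYP-D3(BJ)/def2-SVP, in electronic energy, moves the barrier, counted from the reactant at its lowest located minimum, by 0.5 kcal/mol, which counts as about the same.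

Now the barrier itself, across the functionals. With the saddle point and the minima on both sides kept as optimised at B3LYP-D3(BJ)/def2-SVP, the barrier in electronic energy above the minimum at the reactant end of the path in the gas phase comes to 20.6 kcal/mol at B3LYP-D3(BJ)/def2-SVP, 21.2 kcal/mol at B3LYP/6-31G(d), 31.9 kcal/mol at ωB97X-D/6-311+G(d,p), 36.5 kcal/mol at ωB97X-D/def2-TZVP and 31.2 kcal/mol at ωB97X-D/def2-SVP. The blind forecast of 25.0 kcal/mol for the barrier in electronic energy above the minimum at the reactant end of the path at ωB97X-D/def2-SVP//B3LYP-D3(BJ)/def2-SVP in the gas phase lies 6.2 kcal/mol under the calculated value.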